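As a bench chemist I start with what has to be made and broken in `CC/[N:8]=[C:2](\C(C)C)[N:9](C)[C:5](C)=O>>CC[N:8](/[C:2](C(C)C)=[N:9]/C)[C:5](C)=O`: C5-N8 has to form and C5-N9 has to break. C2-N8 drops to a single bond and N9-C2 rises to a double bond. The ethyl group stays on N8, the methyl group stays on N9, and the isopropyl group stays on C2. Only the acyl group, with C5 as its carbonyl carbon, changes nitrogen.

The step drawn here, read from left to right, is a 1,3-shift of an acyl group between the two nitrogens of an amidine.

What does it cost to walk that acyl group across? And when someone quotes me "the barrier", which figure do they mean, and counted from where?

To keep the figures straight, energies are given in electronic energy at ωB97M-V/def2-TZVP//B3LYP-D3(BJ)/def2-SVP in the gas phase, unless something else is named, and a barrier is counted from the reactant at its lowest located minimum. On that footing the calculation finds a barrier of 29.8 kcal/mol in electronic energy above the reactant at its lowest located minimum at ωB97M-V/def2-TZVP//B3LYP-D3(BJ)/def2-SVP in the gas phase.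

That is the bare figure, and the other kinds of energy can now be taken one at a time. Zero-point energy is the vibrational energy that a molecule keeps even in its lowest state. With that term included, the step shows a barrier of 28.4 kcal/mol in electronic energy with zero-point energy above the reactant at its lowest located minimum at ωB97M-V/def2-TZVP//B3LYP-D3(BJ)/def2-SVP in the gas phase. Next on the ladder comes a barrier of 28.3 kcal/mol in enthalpy above the reactant at its lowest located minimum at ωB97M-V/def2-TZVP//B3LYP-D3(BJ)/def2-SVP in the gas phase. Then comes a barrier of 28.7 kcal/mol in free energy (harmonic, 1 atm) above the reactant at its lowest located minimum at ωB97M-V/def2-TZVP//B3LYP-D3(BJ)/def2-SVP in the gas phase. The same correction can be read as a shift of its own: going from electronic energy to free energy (harmonic, 1 atm) at B3LYP-D3(BJ)/def2-SVP in the gas phase lowers the barrier, counted from the reactant at its lowest located minimum, by 1.1 kcal/mol. A different handling of the soft vibrations brings a barrier of 28.5 kcal/mol in free energy (low modes after Grimme, 1 atm) above the reactant at its lowest located minimum at ωB97M-V/def2-TZVP//B3LYP-D3(BJ)/def2-SVP in the gas phase. Changing the standard state brings a barrier of 28.7 kcal/mol in free energy (harmonic, 1 M) above the reactant at its lowest located minimum at ωB97M-V/def2-TZVP//B3LYP-D3(BJ)/def2-SVP in the gas phase and a barrier of 28.5 kcal/mol in free energy (low modes after Grimme, 1 M) above the reactant at its lowest located minimum at ωB97M-V/def2-TZVP//B3LYP-D3(BJ)/def2-SVP in the gas phase.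

Now the starting point of the count. All of these figures start from one and the same reference. The path itself has a starting point of its own. Counting from there, the calculation arrives at a barrier of 27.9 kcal/mol in electronic energy above the minimum at the reactant end of the path at ωB97M-V/def2-TZVP//B3LYP-D3(BJ)/def2-SVP in the gas phase.

Where does the step lead? The step has a reaction energy of -1.6 kcal/mol in electronic energy between the minima at the two ends of the path at B3LYP-D3(BJ)/def2-SVP in the gas phase. It has a reaction energy of -1.7 kcal/mol in electronic energy between the minima at the two ends of the path at ωB97M-V/def2-TZVP//B3LYP-D3(BJ)/def2-SVP in the gas phase.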